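The forecaster saw two drawn structures, the list of bonds that change, and the name of the method. It saw no energy, no length and no bond order. The starting molecule is `C=C(O)[NH:1][CH:3]=[C:7]=N` and the product is `[H]/N=[CH:7]/[CH:3]=[N:1]/C(=C)O`.

What has to happen can be read from the drawings. H1 sits on N1 in the starting molecule and on C7 in the product. N1-H1 breaks and C7-H1 forms. C3 lies between N1 and C7, so the hydrogen crosses over one atom. C3-N1 rises to a double bond, and C3-C7 drops to a single bond. The reacting atoms N1, C3, C7 and H1 form a ring of four atoms at the transition state. The hydroxyl group and the terminal methylene group keep their bonds.

How high would the climb be? The forecaster reasoned that a hydrogen bridging across so small a ring has poor orbital overlap, so that an uncatalysed shift of this kind should cost a great deal. It expected the step to release energy, since a cumulated carbon would give way to two conjugated imine double bonds. The forecaster thought that this pull would take something off the barrier.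

Where would the hydrogen sit? The forecaster argued that nitrogen binds hydrogen tightly and that the step should be energy-releasing, so the bond to N1 would be stretched only in part. It expected the new bond to C7 to remain the longer of the two.

How would the saddle point look overall? The forecaster pictured partial bonds of like degree on both sides, and it assumed that the double bonds would be about midway through their reorganisation. The forecaster concluded that the transition state would be central.

Now the calculation, beginning with geometry. The hydrogen starts with N1-H1 measuring 1.01 Å at the reactant end of the path. The optimised saddle point has N1-H1 measuring 1.20 Å at the transition state. For this breaking bond, the forecast of 1.30 Å for N1-H1 is 0.10 Å longer than the calculated value and counts as a hit.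

The other side of the bridge is the contact to carbon. There the same structure shows C7-H1 measuring 1.71 Å, and the finished bond appears as C7-H1 measuring 1.11 Å at the product end of the path. The blind forecast of 1.50 Å for C7-H1 at the transition state is 0.21 Å shorter than the calculated value.

The motion over the saddle point belongs to a single imaginary frequency of 1202i cm-1. Within that mode, C7-H1 makes up 60% of the stretching of the two forming and breaking bonds in the imaginary mode.

Next comes the energy, and a convention is needed: barriers are counted from the minimum at the reactant end of the path; unless something else is named they are given in electronic energy, in the gas phase, at ωB97M-V/def2-TZVP//B3LYP-D3(BJ)/def2-SVP. The step ends with a reaction energy in electronic energy between the minima at the two ends of the path at ωB97M-V/def2-TZVP//B3LYP-D3(BJ)/def2-SVP in the gas phase that comes to -15.5 kcal/mol. The climb comes out as a barrier in electronic energy above the minimum at the reactant end of the path at ωB97M-V/def2-TZVP//B3LYP-D3(BJ)/def2-SVP in the gas phase that comes to 53.5 kcal/mol. On this height, the blind forecast of 44.0 kcal/mol for the barrier in electronic energy above the minimum at the reactant end of the path at ωB97M-V/def2-TZVP//B3LYP-D3(BJ)/def2-SVP in the gas phase lies 9.5 kcal/mol under the calculated value.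

What remains is how far the bonds have come at the top. A word on definitions: the charges are IAO charges and the bond orders are of Wiberg's kind, in the IAO basis, at B3LYP-D3(BJ)/def2-SVP. The ring at the saddle point carries a bond order of 0.53 for N1-H1 at the transition state and a bond order of 0.33 for C7-H1. The heavy-atom frame has a bond order of 1.65 for C3-N1 and a bond order of 1.06 for C3-C7. The partial bonds to hydrogen are less alike in order than the forecaster pictured, and C3-C7 has gone past the midway point that was assumed. In terms of progress, on average the two forming and breaking bonds stand at 39% of their change in bond order. As to the course of the shift, along the path N1-H1 and C7-H1 change together, and the path has a single stage. Regarding the place of the saddle point on the path, the blind forecast that the transition state would be central does not hold: the saddle point is early.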